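`Cl[C@H:11]1[CH2:3][C@H:9]2[CH:5]=[CH:2][C@@H:6]1[CH:1]=[CH:4]2`

See what the reacting atoms carry as drawn: C11 bears a chlorine and a hydrogen, its neighbour C3 is a methylene carbon with two hydrogens, and C9 and C6 bear one hydrogen each. Here is the step: `Cl[C@H:11]1[CH2:3][C@H:9]2[CH:5]=[CH:2][C@@H:6]1[CH:1]=[CH:4]2>>Cl[CH:11]=[CH2:3].[cH:9]1[cH:5][cH:2][cH:6][cH:1][cH:4]1`. The step drawn here, read from left to right, is a retro-Diels-Alder loss of an alkene from a bicyclooctadiene to an arene.

What is the reactant? C9 and C6 are its bridgeheads, and three bridges join them. One bridge runs through C5 and C2, with a double bond drawn between them. A second runs through C4 and C1, again with a double bond drawn between them; C4 sits on C9 and C1 on C6. The third is saturated, with C3 on C9 and C11 on C6. Any two bridges trace a six-membered ring. Does the chlorine sit on a bridgehead? No, it stands on the saturated bridge, and it is the one substituent in the molecule. Three stereocentres are drawn: C9, C6 and C11.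

Which bonds must go? Two bonds break, C9-C3 and C6-C11, and both tie the saturated bridge to a bridgehead. That bridge departs as a molecule of its own: C11-C3 rises to a double bond, giving chloroethene, `[CH2:3]=[CH:11]Cl`, with the chlorine and one hydrogen on C11 and two hydrogens on C3. What remains? The six carbons C9, C5, C2, C6, C1 and C4 now make up benzene, `[cH:9]1[cH:5][cH:2][cH:6][cH:1][cH:4]1`, and each of them bears one hydrogen. C9-C5, C9-C4, C2-C6 and C6-C1, drawn single in the reactant, are ring bonds of that benzene, and so are C5-C2 and C1-C4, drawn double in the reactant.

Counted from the reactant at its lowest located minimum: electronic energies, gas phase, geometries from B3LYP-D3(BJ)/def2-SVP throughout. The barrier of this step: 34.5 kcal/mol at M06-2X/def2-TZVP; 37.6 kcal/mol at ωB97M-V/def2-TZVP; the move, +3.1 kcal/mol. The 112 steps of its class computed alike show +3.2 kcal/mol in the median for that change, eight of ten between +2.9 kcal/mol and +3.5 kcal/mol: this step lies inside that span. A next step of this class computed alike: its barrier at M06-2X/def2-TZVP plus the class's median, give or take 0.3 kcal/mol, is what to expect at ωB97M-V/def2-TZVP: it held in eight of ten or more of these steps. This step's own sum, 37.7 kcal/mol, misses its barrier at ωB97M-V/def2-TZVP by 0.1 kcal/mol: within the allowance; with nothing added the two barriers lie 3.1 kcal/mol apart; this step is one of the 112 steps counted.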